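What has to be made and broken in the step `C1COC([C:2](/[CH:4]=[CH:8]/COC[CH:5]=[CH2:7])=[CH2:9])O1>>C1COC([C:2]2=[CH:4][C@@H:8]3COC[C@@H:5]3[CH2:7][CH2:9]2)O1`, and what does the calculation say about it?

The step drawn here, read from left to right, is an intramolecular Diels-Alder reaction.

C8-C5 and C9-C7 are the new bonds on the product side. C8-C4, C2-C9 and C5-C7 each drop to a single bond, and C4-C2 rises to a double bond. No pair of atoms bonded in the reactant comes apart in the product.

Now the molecules themselves. The reactant is one molecule with double bonds at C2-C9 and C8-C4, joined through the single bond C4-C2, and a further double bond at C5-C7. A chain of a methylene, an ether oxygen and a second methylene links C8 to C5. C2 carries a five-membered ring of two oxygens and three carbons, bound through the carbon between the two oxygens. C4, C8 and C5 each carry one hydrogen, while C7 and C9 are methylene ends.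

The product is a fused bicyclic ether. Its six-membered carbon ring runs through C2, C4, C8, C5, C7 and C9, with C4-C2 as its double bond. Its five-membered ring holds the ether oxygen and shares C8-C5 with the carbon ring. At the saddle point, the ring fusion at C8-C5 is cis.

Each reaction energy is taken between the reactant and the product, each at its lowest located minimum; both levels are run on one set of geometries, from B3LYP-D3(BJ)/def2-SVP; all energies are electronic energies in the gas phase. For this step the calculation gives a reaction energy of -39.2 kcal/mol at B3LYP-D3(BJ)/def2-SVP and of -33.8 kcal/mol at B3LYP-D3(BJ)/def2-TZVP, a shift of +5.4 kcal/mol. Within the class, over 360 counted steps, shifts run from +5.0 kcal/mol to +7.9 kcal/mol in eight cases of ten, with a median of +6.1 kcal/mol; this step is among those counted and lies inside that span. As to a further step of the class, the reaction energy at B3LYP-D3(BJ)/def2-TZVP is estimated as the one at B3LYP-D3(BJ)/def2-SVP plus 6.1 kcal/mol, with a margin of 1.8 kcal/mol, as far as that span reaches from the median; such a margin covers the move from one level to the other and says nothing of the error left at the second. For this step the rule yields -39.2 kcal/mol plus 6.1 kcal/mol, that is -33.1 kcal/mol; the calculation at B3LYP-D3(BJ)/def2-TZVP has -33.8 kcal/mol, 0.7 kcal/mol away, inside the margin.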